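Question: given `C[C:1]#[CH:3].N#[C:9][CH:7](O)[CH2:4]N>>C[C:1]([C:9]#N)=[CH2:3].N/[CH:4]=[CH:7]\O`, how high is the barrier, how long are the two forming bonds at the saddle point, and where between the two sides does the transition state stand?

On seeing the structures, the forecaster thought of a group transfer in which a cyano group and a hydrogen are handed from one partner to the alkyne. The drawn structures can be read plainly. The alkyne is `[CH:3]#[C:1]C`, with the methyl group on C1 and C3 as the terminal carbon. The partner `N#[C:9][CH:7](O)[CH2:4]N` carries the cyano carbon C9 and the hydroxyl group on C7, and the amino group and H4 on C4. Between reactants and products, C3-H4 forms and C1-C9 forms, while H4-C4 breaks and C9-C7 breaks. C7-C4 rises to a double bond, and C1-C3 drops to a double bond. The products are `C=C(C)C#N` and `N/C=C\O`. The reacting atoms form a ring of six at the transition state.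

The forecaster reasoned that handing over a carbon substituent in such a ring should cost more than handing over a hydrogen. It reasoned that the bond from C7 to the cyano carbon would have to be stretched considerably before the new bond to C1 could be worthwhile. The forecaster thought the linear cyano carbon would be poorly suited to bridging two partners. Some help was expected from the substituents. The forecaster argued that the amino and hydroxyl groups would feed electron density into the developing double bond and would make H4 easier to release. The forecaster judged that the methyl group would make C1 the better site for the cyano group. The forecaster concluded that a strong carbon-carbon bond and a carbon-hydrogen bond would be given up for only a limited net stabilisation, so that the barrier should be high. For the geometry, the forecaster pictured a central transition state. The contact between C3 and H4 was expected to be stretched beyond a normal bond. The contact between C1 and C9 was expected to be long, since the forecaster assumed that carbon transfer would be the less advanced of the two transfers in such a ring.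

The saddle point and the energies are the RGD1 data set's: electronic energies at B3LYP-D3/TZVP in the gas phase, each side as the set optimised it, each molecule on its own. The set assigned the saddle point to this reaction with a trained classifier and reports no path followed from it at a DFT level. Bond orders (Wiberg, IAO basis) and IAO charges are ours, at B3LYP-D3(BJ)/def2-SVP on the set's geometries.

The hydrogen transfer comes up at once. The optimised saddle point has C3-H4 measuring 1.40 Å at the transition state, opposite H4-C4 measuring 1.24 Å. The forecast of 1.45 Å for C3-H4 came out 0.05 Å too long, which counts as a hit. In bond orders, the same hydrogen sits between C3-H4 with a bond order of 0.36 and H4-C4 with a bond order of 0.57.

Next the cyano carbon. The calculation finds C1-C9 measuring 1.79 Å, and on the other side of C9 it finds C9-C7 measuring 1.58 Å. For the carbon-carbon contact: the forecast of 2.15 Å for C1-C9 came out 0.36 Å too long. The bond orders around C9 are C1-C9 with a bond order of 0.57 and C9-C7 with a bond order of 0.86. The two bonds that only change their order appear as C7-C4 with a bond order of 1.04 and C1-C3 with a bond order of 2.22.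

How far has each bond come? For the forming pair, C3-H4 has made 38% of its change in bond order, and C1-C9 has made 53% of its change in bond order. For the breaking pair, H4-C4 has made 40% of its change in bond order, and C9-C7 has made 17% of its change in bond order. C1-C9 is further along than C9-C7 at the transition state. The forecaster's guess that C9-C7 would have to stretch considerably before the new bond to C1 developed does not hold. On average the four forming and breaking bonds stand at 37% of their change in bond order at the transition state, and the computed structure has a synchronicity of 0.82 at the transition state. On the position of the saddle point, the blind forecast that the transition state would be central does not hold: this is an early transition state.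

Finally the energies. The balance between the two sides is a -20.8 kcal/mol reaction energy. The way back has a reverse barrier of 74.3 kcal/mol above the separate products. In the forward direction the computed result is a barrier above the separate reactants that comes to 53.5 kcal/mol. The blind forecast of 48.0 kcal/mol for the barrier came out 5.5 kcal/mol too low. A second calculation, at the more reliable ωB97M-V/def2-TZVP//B3LYP-D3(BJ)/def2-SVP and with each molecule at its lowest located minimum, gives this step a forward barrier of 63.1 kcal/mol.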